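You asked: when `C=CCB(OC)OC` meets `O=CCC(F)F`, what differs between passing through a chair and passing through a boat?

Start with the drawings, before any energy. In `CO[B:6](OC)[CH2:5][CH:4]=[CH2:7]` the boron atom B6 carries two methoxy groups and the methylene carbon C5. C5 is joined to C4, and C4 is double-bonded to the terminal carbon C7. In `FC(F)C[CH:1]=[O:8]` the aldehyde carbon C1 is double-bonded to O8, and C1 also carries a methylene group that bears a difluoromethyl group.

Now draw the product, `[CH2:5]=[CH:4][CH2:7][C@H:1](CC(F)F)[O:8][B:6](OC)OC`, and compare it atom by atom. B6-O8 is a new bond and C7-C1 is a new bond, so two bonds form. C5-B6 breaks. O8-C1 drops to a single bond, C7-C4 drops to a single bond, and C4-C5 rises to a double bond. Notice what has happened to the three-carbon unit: boron sat on C5, yet the carbon now joined to C1 is C7, and C5 has become the terminal carbon.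

Count the atoms that take part: B6, C5, C4, C7, C1 and O8. At the transition state they form a ring of six atoms. Both paths share one list of bonds and one product, `CO[B:6](OC)[CH2:5][CH:4]=[CH2:7].FC(F)C[CH:1]=[O:8]>>CO[B:6](OC)[O:8][C@@H:1](CC(F)F)[CH2:7][CH:4]=[CH2:5]`, and each goes by the name of its ring: chair on one path, boat on the other.

A word on terms: the charges are IAO charges and the bond orders are of Wiberg's kind, in the IAO basis, at B3LYP-D3(BJ)/def2-SVP. Three questions are then open. How far has each changing bond come at each transition state? How high is each barrier? And what differs between the two transition states?

Take the chair path to its transition state and look at the two bonds at boron. B6-O8 stands at 52% of its change in bond order at the chair transition state, and C5-B6 stands at 23% of its change in bond order. Now do the same on the boat path. B6-O8 stands at 59% of its change in bond order at the boat transition state, and C5-B6 stands at 28% of its change in bond order.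

Energies enter here, and one convention covers them: unless something else is named, an energy here is an electronic energy at ωB97M-V/def2-TZVP on geometries from B3LYP-D3(BJ)/def2-SVP in the gas phase, and a barrier is counted from the separated molecules. How high, then, are the two barriers? From the boat path to the chair path the barrier in electronic energy above the separated molecules at ωB97M-V/def2-TZVP//B3LYP-D3(BJ)/def2-SVP in the gas phase goes down by 6.4 kcal/mol, from 12.5 kcal/mol to 6.1 kcal/mol. With both barriers in place, the chair path is favoured over the boat path, of the paths computed. And where do the two paths end? The reaction energy in electronic energy between the separate, relaxed molecules of the two sides at ωB97M-V/def2-TZVP//B3LYP-D3(BJ)/def2-SVP in the gas phase on the boat path, -46.4 kcal/mol, and that on the chair path, -46.4 kcal/mol, are about the same.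

Next, the transition states themselves, one question at a time. How does the bond to oxygen stand on the two paths? In the calculation, the share of its change in bond order that B6-O8 has made at the boat transition state, 59%, is larger than that at the chair transition state, 52%.

How do the changing bonds stand against one another within each path? On the chair path, at the chair transition state, B6-O8 is further along than C7-C1, and at the chair transition state, B6-O8 is further along than C5-B6. The boat path gets the same two questions: at the boat transition state, B6-O8 is further along than C7-C1, and at the boat transition state, C5-B6 is less advanced than B6-O8. One further pair can be set side by side on this path: C5-B6 and C7-C1 are about equally far along at the boat transition state.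

Where do the saddle points stand along their paths? The transition state is early in both paths. One more side-by-side view of the two structures remains: the two paths are about the same in the share of its change in bond order that C7-C1 has made, the charge on C7, the charge on C5, the charge on B6, the charge on O8 and the charge on C1, all at the transition state.

Last, the gap can be set beside its counterpart from the geometry calculation, where the barrier in electronic energy above the separated molecules at B3LYP-D3(BJ)/def2-SVP in the gas phase on the boat path, 6.3 kcal/mol, is higher than that on the chair path, 0.5 kcal/mol.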